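Bonds to make and break, with the labels as drawn: `C[N-:8][N+:6]#[C:5]C(F)(F)F.O=C[CH:1]=[CH2:7]>>C[N:8]1[N:6]=[C:5](C(F)(F)F)[C@@H:1](C=O)[CH2:7]1`. The step drawn here, read from left to right, is a 1,3-dipolar cycloaddition of a nitrile imine to an alkene.

Two bonds form, C5-C1 and N8-C7. No bond breaks outright; what goes is multiple-bond character. C5-N6 is a triple bond on the left and a double bond on the right, and C1-C7 drops to a single bond.

The left side holds two molecules. The nitrile imine `C[N-:8][N+:6]#[C:5]C(F)(F)F` is a three-atom unit with C5 and N8 as its ends and N6 in the middle, carrying a formal plus charge on N6 and a formal minus charge on N8. A trifluoromethyl group stands on C5, and a methyl group stands on N8. The alkene `[CH2:7]=[CH:1]C=O` supplies a two-atom unit, C1 and C7. An aldehyde group stands on C1, and C7 is a methylene end. Each new bond joins an end of one molecule to an end of the other: C5 goes to C1, N8 goes to C7.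

The right side holds one molecule, `C[N:8]1[CH2:7][C@H:1](C=O)[C:5](C(F)(F)F)=[N:6]1`. Its five-membered ring is made of C1, C5, N6, N8 and C7, and it carries no formal charges. C1 is a stereocentre in this product, drawn as a single configuration.

A reaction energy here is the product side's energy less the reactant side's, taken between the separate, relaxed molecules of the two sides; throughout this class two molecules become one; the geometries, the harmonic frequencies and the energies all come from one level, B3LYP-D3(BJ)/def2-SVP in the gas phase; free energies are for ideal gases at 298.15 K, each species at 1 atm. A correction of +19.4 kcal/mol leads from this step's reaction energy of -67.4 kcal/mol in electronic energy to -48.0 kcal/mol in free energy. Two molecules end as one, so free motion has turned into vibration: the entropy term alone comes to +15.9 kcal/mol; the rest of the correction, +3.5 kcal/mol, is zero-point energy and thermal enthalpy. Over all 22,021 computed steps in which two molecules become one, whatever their class, none larger than 28 non-hydrogen atoms, the middle one of the corrections is +18.1 kcal/mol; four in five stay between +16.1 kcal/mol and +19.7 kcal/mol; a step of an unknown class can go by this: add 18.1 kcal/mol to its electronic reaction energy, give or take 2.0 kcal/mol. That margin comes from the classes counted, most of them cycloadditions, and does not hold for every class: many steps that join two molecules add only about 15 kcal/mol. For the 324 steps counted in this class alone the correction has a median of +19.0 kcal/mol and spans +18.1 kcal/mol to +20.4 kcal/mol in four cases of five; this step's own correction lies inside that range. The reaction energy in free energy of a further step of this class is estimated by its electronic reaction energy plus 19.0 kcal/mol, the margin being 1.4 kcal/mol, as far as that range reaches from the median; the two margins come from how far the corrections scatter; the error of the level itself is in neither. For this step the count of molecules alone leads to -49.3 kcal/mol, the calculation to -48.0 kcal/mol: a gap of 1.3 kcal/mol, inside the count's margin of 2.0 kcal/mol. By the class's median, -67.4 kcal/mol plus 19.0 kcal/mol, the estimate for this step is -48.4 kcal/mol: a gap of 0.4 kcal/mol to the computed -48.0 kcal/mol, inside the class's margin of 1.4 kcal/mol; of the two the class's rule lands nearer.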